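Student: How does this molecule let go of dihydrogen, and how high is the climb?

Tutor: Start with the drawing, `C/[C:3](=[N:2]/[CH:9](C)O)[OH:7]`. C3 carries a methyl group and the hydroxyl oxygen O7, which bears H7. C3 is doubly bonded to N2, and N2 is singly bonded to C9. C9 carries a methyl group, a hydroxyl group of its own, and the hydrogen H9. Count round from H7: O7, C3, N2, C9, H9. That makes six atoms, and the reacting atoms of the transition state form a ring of just these six.

Now the bonds. O7-H7 breaks and C9-H9 breaks, while H7-H9 forms and leaves as `[H][H]`. Among the heavy atoms, C3-N2 drops to a single bond, C9-N2 rises to a double bond, and C3-O7 rises to a double bond. What remains is `CC(=O)/N=C(/C)O`.

Someone who saw only these structures made a forecast. The forecaster reasoned that H7 would leave oxygen like a proton and that H9 would leave carbon like a hydride. It reasoned that such a pairing would let a closed-shell molecule form in a single stage. The forecaster thought the oxygen-hydrogen bond the more polar and, probably mistakenly, the more easily stretched (it is in fact the stiffer of the two bonds that break), so it expected that bond to give way before the two hydrogens join. The forecaster argued that the barrier should be high because two strong bonds would be breaking while the new one would be only partly made. It expected conjugation to give some help, and it expected the transition state near the middle of the path.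

Before any numbers, two conventions. On energies, what follows is electronic energy at B3LYP-D3(BJ)/def2-SVP in the gas phase wherever nothing else is named, with each barrier counted from the minimum at the reactant end of the path. On the bonds, the bond orders are of Wiberg's kind, in the IAO basis and the charges are IAO charges.

Where does the top of the path lie? The calculation answers that the transition state lies at 39% of the stretch of the path in which the bonds change. On its position: the blind forecast that the transition state would be central holds: judged by how far the bond changes have come, the transition state is central.

Look next at the three bonds to hydrogen just past the top. The calculation finds that 49% into the stretch of the path in which the bonds change, the electronic energy at B3LYP-D3(BJ)/def2-SVP in the gas phase stands at 43.7 kcal/mol above the minimum at the reactant end of the path; H7-H9 is 0.87 Å long (bond order 0.65), C9-H9 is 1.80 Å long (0.17), O7-H7 is 1.44 Å long (0.24).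

Then go to the product end of the stretch and look at the same three bonds, with an eye on the distance between H9 and H7. There, 98% into that stretch the energy stands at 29.6 kcal/mol; H7-H9 is 0.79 Å long (bond order 0.91), C9-H9 is 2.35 Å long (0.02), O7-H7 is 1.84 Å long (0.07).

Does the profile show any resting place on the way? On the shape of the path: the blind forecast that the path would run in one stage holds: the path has a single stage.

Which of the three bonds to hydrogen moves when? On the sequence: the forecast that O7-H7 would change before H7-H9 along the path stays open: the calculation does not settle it.

Now your second question, the height. For the path itself the calculation gives a barrier of 44.8 kcal/mol in electronic energy above the minimum at the reactant end of the path at B3LYP-D3(BJ)/def2-SVP in the gas phase. A second treatment on the same geometries gives a barrier of 50.4 kcal/mol in electronic energy above the minimum at the reactant end of the path at ωB97M-V/def2-TZVP//B3LYP-D3(BJ)/def2-SVP in the gas phase. On the height: the blind forecast of 62.0 kcal/mol for the barrier in electronic energy above the minimum at the reactant end of the path at B3LYP-D3(BJ)/def2-SVP in the gas phase came out 17.2 kcal/mol too high.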